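Start with what the drawing guarantees, before trusting any number. The formyl member is `Cl[C:8]1=[CH:4]CC[CH:1]=[CH:5]1.O=C[CH:2]=[CH2:9]>>O=C[C@@H:2]1[C@@H:1]2CC[C@@H:4]([C:8](Cl)=[CH:5]2)[CH2:9]1`. The diene `Cl[C:8]1=[CH:4]CC[CH:1]=[CH:5]1` carries chlorine on C8. C8 is joined to C4, and C4 and C1 are the two ends of the diene. Its partner `[CH2:9]=[CH:2]C=O` has the formyl group on C2, and the other member brings `[CH2:9]=[CH:2]C(=O)C(F)(F)F`, with the trifluoroacetyl group in that place. Two bonds form, C4-C9 and C1-C2. C9-C2, C4-C8 and C5-C1 each drop to a single bond, while C8-C5 rises to a double bond. The varied group therefore stands directly on an atom that gets a new bond. One thing differs between the two members: the hydrogen on the carbonyl carbon becomes a trifluoromethyl group.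

From these structures the forecaster reasoned that the barrier would depend mainly on how strongly the dienophile would pull density from its alkene. It reasoned that the trifluoromethyl group should pull harder than a hydrogen and should lower the empty orbital on C2 and C9. The forecaster judged that any cost of the larger group would be outweighed by the stronger polarization. The forecaster expected the trifluoroacetyl member to have the lower barrier, and it guessed a size for the gap.

Now the barriers themselves. The setting, unless another is named: electronic energy, ωB97M-V/def2-TZVP//B3LYP-D3(BJ)/def2-SVP, the gas phase; a barrier is measured from the separated molecules. The blind forecast that the trifluoroacetyl member would have the lower barrier holds: the barrier in electronic energy above the separated molecules at ωB97M-V/def2-TZVP//B3LYP-D3(BJ)/def2-SVP in the gas phase for the formyl member, 17.2 kcal/mol, is higher than that for the trifluoroacetyl member, 13.1 kcal/mol. And the size of the gap? The barrier in electronic energy above the separated molecules at ωB97M-V/def2-TZVP//B3LYP-D3(BJ)/def2-SVP in the gas phase of the trifluoroacetyl member lies 4.1 kcal/mol below that of the formyl member. The blind forecast of 3.0 kcal/mol for the gap by which the trifluoroacetyl member would lie below the other, both barriers taken in electronic energy above the separated molecules at ωB97M-V/def2-TZVP//B3LYP-D3(BJ)/def2-SVP in the gas phase, came out 1.1 kcal/mol too small, which counts as a hit.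

A barrier is one number, and a sceptic wants to see the bonds behind it. The bond orders are of Wiberg's kind, in the IAO basis and the charges are IAO charges, at B3LYP-D3(BJ)/def2-SVP. Each member's transition state has the reacting atoms in a ring of six atoms and is exo, with the carbonyl group s-cis to the C9-C2 double bond. The varied group stands on C2. The bond to ask about is then C1-C2, set beside C4-C9. Which of the two has come further in each member? At the transition state of the formyl member, C4-C9 is further along than C1-C2, and at the transition state of the trifluoroacetyl member, C1-C2 is less advanced than C4-C9. How evenly do the two bonds change? The synchronicity at the transition state of the trifluoroacetyl member, 0.51, is smaller than that at the transition state of the formyl member, 0.62. What of the mean progress and the charges on the reacting carbons? The two members are about the same in the mean share of their change in bond order that the two forming bonds have made, the charge on C4, the charge on C1, the charge on C9 and the charge on C2, all at the transition state. And where on the path does the saddle point sit? The transition state is early in both members.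

Where does the step end? The reaction energy in electronic energy between the separate, relaxed molecules of the two sides at ωB97M-V/def2-TZVP//B3LYP-D3(BJ)/def2-SVP in the gas phase for the formyl member, -38.2 kcal/mol, is higher than that for the trifluoroacetyl member, -39.9 kcal/mol.

A sceptic's final question is how far the effect hangs on the method. The barrier in electronic energy above the separated molecules at B3LYP-D3(BJ)/def2-SVP in the gas phase for the formyl member, 8.6 kcal/mol, is higher than that for the trifluoroacetyl member, 3.5 kcal/mol.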